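`C[Si](C)(C)[C@H:6]1[CH:8]=[CH:1][O:2]1>>C[Si](C)(C)/[CH:6]=[CH:8]\[CH:1]=[O:2]`

`Br[C@@H:6]1[CH:8]=[CH:1][O:2]1>>Br/[CH:6]=[CH:8]\[CH:1]=[O:2]`

The pair shown is made of two reactions of a single class: from left to right as drawn, a four-electron ring opening of a 2H-oxete each time.

One group separates the two drawings: C6 carries a trimethylsilyl group in the trimethylsilyl member and a bromine atom in the bromo member. On the left-hand side of each reaction stands a four-membered ring holding one oxygen atom. C8 and C1 share its double bond, and O2 is joined to C1 and to C6. On the right-hand side stands an open chain with an aldehyde group at its C1 end. The O2-C6 bond breaks, and the ring is gone. O2-C1 rises to a double bond, C8-C6 rises to a double bond, and C1-C8 drops to a single bond. On both sides the changed group sits directly on C6, itself one of the atoms whose bonds change.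

Neither the kind of energy nor the medium changes: each number is an electronic reaction energy in the gas phase; a difference of 1.0 kcal/mol or less is too close to call; above that, the lower reaction energy is the more negative or less positive one; reactants and products keep the structures optimised at B3LYP-D3(BJ)/def2-SVP, at whichever level their energy is computed; either member's reaction energy is a difference between the reactant and the product, each at its lowest located minimum: right-hand side less left-hand side.

The trimethylsilyl member's reaction energy at M06-2X/def2-TZVP amounts to -24.8 kcal/mol, the bromo member's to -24.0 kcal/mol; the two differ by 0.8 kcal/mol: too close to call.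

The reaction energies at ωB97M-V/def2-TZVP are -25.4 kcal/mol (the trimethylsilyl member) and -23.9 kcal/mol (the bromo member); the trimethylsilyl member's reaction energy is the lower of the two, by 1.5 kcal/mol.

On paper, the bromo member's reaction forwards and the trimethylsilyl member's backwards add up to an exchange, whose energy is the bromo member's reaction energy less the trimethylsilyl member's.

From M06-2X/def2-TZVP to ωB97M-V/def2-TZVP, -0.6 kcal/mol is the shift of the trimethylsilyl member's reaction energy and +0.1 kcal/mol that of the bromo member's; with its sign, the difference is +0.8 kcal/mol before and +1.5 kcal/mol after the change, 0.7 kcal/mol apart.

Within the class (368 counted pairs from 264 reactions), signs aside, the median is 0.3 kcal/mol for a reaction energy's shift and 0.4 kcal/mol for a difference's change, and 0.8 kcal/mol bounds the change in eight pairs out of ten; for the 296 pairs that can be ranked at M06-2X/def2-TZVP, the ranking at ωB97M-V/def2-TZVP is the same in 280, reversed in none and too close to call in 16; this pair was itself counted.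

If a further pair from the class is to be judged, take the difference at ωB97M-V/def2-TZVP to be its value at M06-2X/def2-TZVP: within 0.8 kcal/mol of that value eight times out of ten; the lower member stays the lower in 280 of 296 pairs that can be ranked; here the difference is no steadier than a single reaction energy, whose median shift is 0.3 kcal/mol against 0.4 kcal/mol; the counts compare one setting with the other and give no verdict on either level.

The rule, applied to this pair, misses by 0.7 kcal/mol, within the 0.8 kcal/mol allowed; and a ranking is possible at ωB97M-V/def2-TZVP (the trimethylsilyl member lower) but not at M06-2X/def2-TZVP.

How often such an estimate holds was counted on some computed cases of the class; for further cases it may hold less often.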